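`COC(=O)[C:8]1=[C:3](C)[CH2:9][C:4](=[O:1])[CH2:2]1`

Ring first. C8 carries the ester group. C3, next to it, carries a methyl group. C4 carries O1 as a ketone and has a methylene carbon on each side, C2 and C9. C8 is double-bonded to C3. The ring has five atoms. I write the step down: `COC(=O)[C:8]1=[C:3](C)[CH2:9][C:4](=[O:1])[CH2:2]1>>COC(=O)[C:8]([C:3](C)=[CH2:9])=[CH2:2].[C-:4]#[O+:1]`. As drawn, from left to right, this step is a cheletropic loss of carbon monoxide from a cyclic ketone to a diene.

I read the changes off the drawing. Two bonds break: C9-C4 and C2-C4. C4 and O1 leave as carbon monoxide, and C4-O1 rises to a triple bond. C8-C3 drops to a single bond. C9-C3 rises to a double bond. C8-C2 rises to a double bond. That leaves C2, C8, C3 and C9 as the diene chain.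

Next, what a forecaster would make of these structures alone. The forecaster reasoned that the step would be a single event with one transition state and no intermediate. The forecaster argued that the ester group would take up delocalised electron density better than the methyl group would supply it. It reasoned that breaking C9-C4 ahead of C2-C4 would leave an allyl-type unit C9-C3-C8 with one end at C8 beside the ester group. Breaking C2-C4 ahead of C9-C4 would put that end at C3 with only the methyl group to help. The forecaster expected C9-C4 to stretch ahead of C2-C4. It expected the cost to come from two strong carbon-carbon bonds that would lengthen before the diene conjugation and the carbon monoxide triple bond could compensate. Conjugation of the forming diene with the ester group should trim that cost. It expected a central transition state since both bonds would be stretched but not yet gone.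

I turn to the calculation now. The level is B3LYP-D3(BJ)/def2-SVP in the gas phase and the energies are given in electronic energy, unless something else is named; a barrier is counted from the minimum at the reactant end of the path. By bond order is meant the Wiberg bond order in the IAO basis.

I take C9-C4 and C2-C4: 3% into the stretch of the path in which the bonds change, the electronic energy at B3LYP-D3(BJ)/def2-SVP in the gas phase stands at 18.9 kcal/mol above the minimum at the reactant end of the path; C9-C4 is 1.64 Å long (bond order 0.88), C2-C4 is 1.55 Å long (0.93).

Where does the transition state lie? The transition state lies at 55% of the stretch of the path in which the bonds change. The blind forecast that the transition state would be central does not hold: judged by how far the bond changes have come, the transition state is late.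

How high is that top? Scored at a second level, the path shows a 57.8 kcal/mol barrier in electronic energy above the minimum at the reactant end of the path at ωB97M-V/def2-TZVP//B3LYP-D3(BJ)/def2-SVP in the gas phase. Its own figure is a 56.1 kcal/mol barrier in electronic energy above the minimum at the reactant end of the path at B3LYP-D3(BJ)/def2-SVP in the gas phase. The blind forecast of 44.0 kcal/mol for the barrier in electronic energy above the minimum at the reactant end of the path at B3LYP-D3(BJ)/def2-SVP in the gas phase came out 12.1 kcal/mol too low.

Do C9-C4 and C2-C4 change one after the other? C9-C4 reaches half of its change at 44% of the stretch of the path in which the bonds change, and C2-C4 reaches half of its change at 53% of that stretch. The blind forecast that C9-C4 would change before C2-C4 along the path has the numbers leaning in its favour: they put C9-C4 ahead, though not by enough on every measure for a firm call.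

As for the shape of the path, the forecast that the path would run in one stage holds: the path runs in one stage.

I go back to C9-C4 and C2-C4 once more: 74% into the stretch of the path in which the bonds change, the electronic energy at B3LYP-D3(BJ)/def2-SVP in the gas phase stands at 51.4 kcal/mol above the minimum at the reactant end of the path; C9-C4 is 2.45 Å long (bond order 0.15), C2-C4 is 2.28 Å long (0.20). At 74% of that stretch the path is not yet at its end: the energy there lies 18.1 kcal/mol above the minimum at the product end of the path. The calculation gives a reaction energy in electronic energy between the minima at the two ends of the path at B3LYP-D3(BJ)/def2-SVP in the gas phase that comes to 33.3 kcal/mol. With the geometries unchanged, a better level, ωB97M-V/def2-TZVP, gives this step a reaction energy of +28.0 kcal/mol.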